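Student: How far does the barrier of this step differ from one level of theory to the next?

Tutor: Let us begin with what the drawing tells us: `CC/[N:4]=[C:5](\C)[O:6][C:9](=O)C1OCCO1>>CC[N:4]([C:5](C)=[O:6])[C:9](=O)C1OCCO1`. On the left, N4 carries an ethyl group and a double bond to C5. C5 carries a methyl group and O6, and O6 is joined to C9, a carbonyl carbon. Beyond that carbonyl group hangs a ring of five atoms, two of them oxygen. On the right, C9 sits on N4, and O6 is a carbonyl oxygen on C5. So one bond forms, N4-C9, and one breaks, O6-C9. C5-O6 rises to a double bond, and C5-N4 drops to a single bond. The step drawn here, read from left to right, is a Mumm rearrangement.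

The saddle point and the minima on both sides were optimised at B3LYP-D3(BJ)/def2-SVP, and every other level here is a single point on those geometries. That leaves three questions. How high is the barrier for passing C9 from O6 to N4? How far does that number differ from level to level? And what of the energy between the two ends of the path? The setting, unless another is named: electronic energy, B3LYP-D3(BJ)/def2-SVP, the gas phase, with a barrier measured from the reactant at its lowest located minimum.

Take the shifts before the barriers, one level at a time, and count each from the geometry's own level. What does B3LYP/6-31G(d) do? With B3LYP-D3(BJ)/def2-SVP as the reference, B3LYP/6-31G(d)//B3LYP-D3(BJ)/def2-SVP gives a barrier, counted from the reactant at its lowest located minimum, that is 1.9 kcal/mol higher, in electronic energy in the gas phase. Next stands B3LYP-D3(BJ)/6-31G(d). With B3LYP-D3(BJ)/def2-SVP as the reference, B3LYP-D3(BJ)/6-31G(d)//B3LYP-D3(BJ)/def2-SVP moves the barrier, counted from the reactant at its lowest located minimum, by no more than 0.5 kcal/mol, in electronic energy in the gas phase: the two values count as about the same. Now comes B3LYP-D3(BJ)/def2-TZVP, where only the basis set differs from the reference. With B3LYP-D3(BJ)/def2-SVP as the reference, B3LYP-D3(BJ)/def2-TZVP//B3LYP-D3(BJ)/def2-SVP gives a barrier, counted from the reactant at its lowest located minimum, that is 1.3 kcal/mol higher, in electronic energy in the gas phase. The two remaining levels share that basis set and carry other functionals. What does PBE0-D3(BJ)/def2-TZVP do? With B3LYP-D3(BJ)/def2-SVP as the reference, PBE0-D3(BJ)/def2-TZVP//B3LYP-D3(BJ)/def2-SVP moves the barrier, counted from the reactant at its lowest located minimum, by no more than 0.6 kcal/mol, in electronic energy in the gas phase: the two values count as about the same. And what of ωB97X-D/def2-TZVP? With B3LYP-D3(BJ)/def2-SVP as the reference, ωB97X-D/def2-TZVP//B3LYP-D3(BJ)/def2-SVP gives a barrier, counted from the reactant at its lowest located minimum, that is 1.4 kcal/mol higher, in electronic energy in the gas phase.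

Now for the barriers themselves, in the same order of levels, with the geometry's own level at the head. On the geometries optimised at B3LYP-D3(BJ)/def2-SVP, the saddle point's and those of the minima on both sides, the barrier in electronic energy above the reactant at its lowest located minimum in the gas phase comes to 13.6 kcal/mol at B3LYP-D3(BJ)/def2-SVP, 15.5 kcal/mol at B3LYP/6-31G(d), 14.1 kcal/mol at B3LYP-D3(BJ)/6-31G(d), 14.9 kcal/mol at B3LYP-D3(BJ)/def2-TZVP, 13.0 kcal/mol at PBE0-D3(BJ)/def2-TZVP and 15.0 kcal/mol at ωB97X-D/def2-TZVP.

The last question concerns the two ends of the path, the open chain with its carbon-nitrogen double bond on the left and the product with N4 bearing both carbonyl groups on the right. At the geometry's own level, the calculation has a -20.7 kcal/mol reaction energy at B3LYP-D3(BJ)/def2-SVP in the gas phase, in electronic energy, between the reactant and the product, each at its lowest located minimum. The next two levels give a -15.9 kcal/mol reaction energy at B3LYP/6-31G(d)//B3LYP-D3(BJ)/def2-SVP in the gas phase, in electronic energy, between the reactant and the product, each at its lowest located minimum and a -18.7 kcal/mol reaction energy at B3LYP-D3(BJ)/6-31G(d)//B3LYP-D3(BJ)/def2-SVP in the gas phase, in electronic energy, between the reactant and the product, each at its lowest located minimum. Then comes a -17.4 kcal/mol reaction energy at B3LYP-D3(BJ)/def2-TZVP//B3LYP-D3(BJ)/def2-SVP in the gas phase, in electronic energy, between the reactant and the product, each at its lowest located minimum. The remaining two levels give a -18.3 kcal/mol reaction energy at PBE0-D3(BJ)/def2-TZVP//B3LYP-D3(BJ)/def2-SVP in the gas phase, in electronic energy, between the reactant and the product, each at its lowest located minimum and a -18.2 kcal/mol reaction energy at ωB97X-D/def2-TZVP//B3LYP-D3(BJ)/def2-SVP in the gas phase, in electronic energy, between the reactant and the product, each at its lowest located minimum.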